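The pyrrolidine ring, the fluorinated benzene ring and the imidazopyridine with its difluorophenyl group stay the same on both sides of the step, and that is where the answer to your question of what moves begins. Here is the whole molecule: `Fc1ccc([NH:1][C:6]([N:3]2[CH2:2]CC[CH2:5]2)=[O:4])cc1-c1nc2ncc(-c3cccc(F)c3F)cc2[nH]1`

The source is the neural network potential OrbMol v2. Start at the urea carbon C6, which holds O4, N1 and N3. N3 sits in the pyrrolidine between C2 and C5, and N1 carries one hydrogen and links C6 to the benzene ring, where the fluorine stands opposite N1 and the imidazopyridine sits beside the fluorine. No bond forms or breaks: this is a rotation about the carbon-nitrogen bond of a urea. The axis is C6-N3, with O4 and N1 flanking it on C6, and C2 and C5 flanking it on N3.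

Which ring carbon faces O4 at each end? The side of O4 is held by C5 in the starting form and by C2 in the final form. Are the two ends different molecules? The drawing makes C5 and C2 equivalent: the two ends differ only in how the rest is folded.

What does the ring do on its way across? At the top of the barrier C5 and C2 straddle the carbonyl plane and lean toward O4. At the top of the barrier the torsion O4-C6-N3-C2 comes to 57°; it is about 170° in the starting form and about 5° in the final form. In the starting form the torsion O4-C6-N3-C5 is about 0°, at the top of the barrier -59°, in the final form about 180°.

Does N3 keep its shape, and what becomes of the bonds around C6? The sum of the three bond angles at N3 moves from 360° through about 330° at the top of the barrier to 360°. A second saddle point, with the pyramid at nitrogen inverted, was not sought. C6-N3 reads 1.44 Å at the top of the barrier, against 1.36 Å in the starting form and 1.36 Å in the final form. C6-O4 moves from 1.22 Å through 1.21 Å at the top of the barrier to 1.22 Å. In the starting form C6-N1 is 1.39 Å, at the top of the barrier 1.36 Å, in the final form 1.38 Å.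

What does the crossing cost? The measure is electronic energy in the gas phase, the zero the start. The motion passes over a barrier of 9.6 kcal/mol. Only one starting conformer was followed.

And how do the two ends compare? The two minima lie 0.1 kcal/mol apart, too little to call one the lower. The potential mimics ωB97M-V/def2-TZVPD.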